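`O=[C:8]1[O:4][C@@H:11]2[CH:2]=[CH:9][C@@:7]1(Cl)[CH:5]=[C:10]2c1cccs1>>O=[C:8]=[O:4].Cl[c:7]1[cH:9][cH:2][cH:11][c:10](-c2cccs2)[cH:5]1`

`CC(C)(C)[C:10]1=[CH:5][C@:7]2(Cl)[C:8](=O)[O:4][C@H:11]1[CH:2]=[CH:9]2>>O=[C:8]=[O:4].CC(C)(C)[c:10]1[cH:11][cH:2][cH:9][c:7](Cl)[cH:5]1`

The pair shown is made of two reactions of a single class: from left to right as drawn, a retro-Diels-Alder loss of carbon dioxide from the bicyclic adduct of a 2-pyrone and an alkyne each time.

The 2-thienyl member and the tert-butyl member share one bicyclic skeleton, in which the bridgehead carbons C7 and C11 are joined by three bridges: the lactone unit of C8 and O4, the alkene unit of C9 and C2, and the alkene unit of C5 and C10. Chlorine sits on C7 and hydrogen on C11. The left-hand side of each reaction is this single bicyclic molecule. The right-hand side holds two molecules: carbon dioxide, which contains C8 and O4, and a chlorinated benzene ring built from C7, C9, C2, C11, C10 and C5. Two bonds break, C7-C8 and C11-O4. O4-C8 rises to a double bond. In the six-membered carbon ring, C7-C9, C7-C5, C2-C11 and C11-C10 gain double-bond character, while C9-C2 and C5-C10, drawn double on the left-hand side, become bonds of the benzene ring. The one changed group stands on C10: a 2-thienyl group in the 2-thienyl member and a tert-butyl group in the tert-butyl member. On the left-hand side, C10 is an alkene carbon bonded directly to C11, one end of the breaking C11-O4 bond, and C5 separates it from C7, one end of the breaking C7-C8 bond. On the right-hand side, the group is a substituent of the benzene ring, with C5 lying between C10 and the chlorine-bearing C7.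

The four numbers rest on the structures optimised at B3LYP-D3(BJ)/def2-SVP, on which the harmonic frequencies are computed at the same level; the reaction energies compared come from the single level B3LYP-D3(BJ)/def2-SVP, for the gas phase; one definition serves both members: right-hand side less left-hand side, taken between the separate, relaxed molecules of the two sides; lower means more negative or less positive, and a lower member is named only where the two differ by more than 1.0 kcal/mol; in the free energies the temperature is 298.15 K and each molecule is an ideal gas at 1 atm; where one molecule becomes two, vibration is traded for the free motion of a further molecule, and the entropy so gained puts the reaction energy in free energy below the electronic one.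

Taken in electronic energy, the reaction energy is -50.8 kcal/mol in the 2-thienyl member's case and -49.1 kcal/mol in the tert-butyl member's: a difference of 1.7 kcal/mol, and the 2-thienyl member lies lower.

The reaction energies in free energy are -63.9 kcal/mol (the 2-thienyl member) and -62.4 kcal/mol (the tert-butyl member): a difference of 1.5 kcal/mol, and the 2-thienyl member lies lower.

The tert-butyl member's reaction energy less the 2-thienyl member's equals the energy of an exchange on paper, in which the tert-butyl member's reaction runs forwards and the 2-thienyl member's backwards.

The 2-thienyl member's reaction energy shifts by -13.1 kcal/mol between electronic energy and free energy; the tert-butyl member's shifts by -13.3 kcal/mol; the difference between the two changes by 0.2 kcal/mol, from +1.7 kcal/mol to +1.5 kcal/mol.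

For this class the count runs over 326 pairs, which draw on 245 reactions: one reaction energy shifts by 13.4 kcal/mol and a pair's difference by 0.4 kcal/mol (median sizes); in eight pairs out of ten the difference changes by 0.8 kcal/mol at most; of 247 pairs with a lower member in electronic energy, that member is still the lower in free energy in 213, the other one in none, and the call is too close in 34; that count includes this pair.

Looking ahead to the next pair of this class, estimate the difference in free energy by the one in electronic energy; eight times out of ten the two lie within 0.8 kcal/mol; in 213 of the 247 ranked pairs the lower member stays the same; one reaction energy alone shifts by 13.4 kcal/mol in the median, at least double the 0.4 kcal/mol of a difference; agreement between the two settings is counted; the accuracy of the harmonic treatment is a separate matter.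

This pair: a change of 0.2 kcal/mol in the difference, within the 0.8 kcal/mol that covers eight pairs in ten; and the 2-thienyl member keeps the lower reaction energy from electronic energy to free energy.

How often such an estimate holds was counted on some computed cases of the class; for further cases it may hold less often.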